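First sight: `c1ccc(O/[CH:4]=[CH:1]/[CH2:9][S:5][C:3]#[N:6])cc1>>c1ccc(O[C@H:4]([N:6]=[C:3]=[S:5])[CH:1]=[CH2:9])cc1`.

The forecaster thought of one closed loop. That loop would run through N6, C3, S5, C9, C1 and C4.

The step drawn here, read from left to right, is a [3,3]-sigmatropic rearrangement of an allylic cyanate or thiocyanate to an isocyanate or isothiocyanate.

I read the drawing atom by atom and commit to it. The phenyl ring carries an oxygen. That oxygen sits on C4. C4 is doubly bonded to C1. C1 is joined to the methylene carbon C9. C9 holds S5, and S5 holds the cyano group through C3. On the right of the arrow the same atoms are joined differently. N6-C4 forms. S5-C9 breaks. C1-C4 drops to a single bond. C9-C1 rises to a double bond, so a vinyl group now stands on C4. C3-S5 gains double-bond character, and N6-C3 drops from a triple to a double bond. C3 ends up between N6 and S5. C4 now holds the oxygen, N6 and the vinyl group. That settles the connectivity.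

Now the reasoning from the structures alone. The forecaster reasoned that positive character would build on the allyl part as S5-C9 lengthened. A lone pair on the oxygen should then delocalize into C4. The thiocyanate part should carry negative character on N6 and S5. The forecaster reasoned that this polarization would loosen the transition state. S5-C9 should be well stretched, and N6-C4 should still be long. The forecaster thought that sulfur makes long bonds to carbon from the outset. The S5-C9 contact should therefore end up longer than the N6-C4 contact. The forecaster concluded that both contacts would be extended and that charge would spread over the loop. The transition state should then stand in the middle of the path. The forecaster expected oxygen donation at C4 to ease the barrier.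

I leave the forecast there and go to the calculation. I want each bond on its own, so I take them one at a time.

Now the bond that breaks. I start from S5-C9 at 1.90 Å at the reactant end of the path. The stretch goes on to S5-C9 at 2.83 Å at the transition state. The forecast of 2.60 Å for S5-C9 turned out 0.23 Å too short.

Next comes the new bond. The calculation has N6-C4 at 1.44 Å at the product end of the path. It also has N6-C4 at 2.19 Å at the transition state. The forecast of 2.35 Å for N6-C4 turned out 0.16 Å too long.

Distances leave me one question. How far has each bond come? The charges are IAO charges and the bond orders are of Wiberg's kind, in the IAO basis, at B3LYP-D3(BJ)/def2-SVP. I note N6-C4 with a bond order of 0.26 at the transition state and S5-C9 with a bond order of 0.20. Along the loop I also see C3-S5 with a bond order of 1.54, C9-C1 with a bond order of 1.67 and C1-C4 with a bond order of 1.27. Then comes N6-C3 with a bond order of 2.39.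

I turn those orders into progress. N6-C4 has covered 27% of the way to its product bond order, and S5-C9 has covered 78% of the way to its product bond order. At the transition state, N6-C4 is less advanced than S5-C9. On average the two forming and breaking bonds stand at 52% of their change in bond order at the transition state. Where on the path does that leave the saddle point? The blind forecast that the transition state would be central holds: the transition state is central.

Charges next. I check four atoms of the loop, each at both places. I set S5 with a charge of 0.21 e at the reactant end of the path beside S5 with a charge of -0.08 e at the transition state. I set N6 with a charge of -0.25 e at the reactant end of the path beside N6 with a charge of -0.37 e at the transition state. I set C9 with a charge of -0.28 e at the reactant end of the path beside C9 with a charge of -0.21 e at the transition state. I set C4 with a charge of 0.09 e at the reactant end of the path beside C4 with a charge of 0.20 e at the transition state.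

One question remains. How high is the pass? Energies are given in free energy (low modes after Grimme, 1 atm) at ωB97M-V/def2-TZVP//B3LYP-D3(BJ)/def2-SVP in the gas phase and a barrier is counted from the reactant at its lowest located minimum, unless something else is named. The whole step carries a -1.3 kcal/mol reaction energy between the reactant and the product, each at its lowest located minimum, in free energy (low modes after Grimme, 1 atm) at ωB97M-V/def2-TZVP//B3LYP-D3(BJ)/def2-SVP in the gas phase. Now the climb itself. The barrier in free energy (low modes after Grimme, 1 atm) above the reactant at its lowest located minimum in the gas phase, always with the saddle point and the minima on both sides as optimised at B3LYP-D3(BJ)/def2-SVP, comes to 13.7 kcal/mol at B3LYP-D3(BJ)/def2-SVP, 14.2 kcal/mol at B3LYP/6-31G(d), 20.2 kcal/mol at M06-2X/6-311+G(d,p), 20.9 kcal/mol at M06-2X/def2-TZVP and 21.5 kcal/mol at ωB97M-V/def2-TZVP. The blind forecast of 22.0 kcal/mol for the barrier in free energy (low modes after Grimme, 1 atm) above the reactant at its lowest located minimum at ωB97M-V/def2-TZVP//B3LYP-D3(BJ)/def2-SVP in the gas phase turned out 0.5 kcal/mol too high, which counts as a hit.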